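Pair to keep for later: `CC(=O)c1ccc([C:1](=O)[O:3]/[CH:4]=[CH:2]\[C:8](C)=[O:5])cc1>>CC(=O)c1ccc([C:1](=O)[O:5]/[C:8](C)=[CH:2]\[CH:4]=[O:3])cc1` and `COC(=O)C[C:1](=O)[O:3]/[CH:4]=[CH:2]\[C:8](C)=[O:5]>>COC(=O)C[C:1](=O)[O:5]/[C:8](C)=[CH:2]\[CH:4]=[O:3]`.

The pair shown is made of two reactions of a single class: each time, from left to right as drawn, a 1,5-shift of an acyl group between the two oxygens of an enol ester of a 1,3-dicarbonyl compound.

One group separates the two structures: the group on C1, a 4-acetylphenyl ring in the 4-acetylphenyl member and a (methoxycarbonyl)methyl chain in the (methoxycarbonyl)methyl member. Left-hand side, both members: C1 is the carbonyl carbon of an ester whose single-bonded oxygen is O3. O3 is bonded to the alkene carbon C4, C4 is double-bonded to C2, and C2 carries C8, a ketone carbon with a methyl group and the carbonyl oxygen O5. Right-hand side, both members: C1 is bonded to O5, and O5 is bonded to the alkene carbon C8, which carries the methyl group. C8 is double-bonded to C2, and C2 carries C4, an aldehyde carbon with O3 as its carbonyl oxygen. The bond changes are the same in both members. O5-C1 forms and O3-C1 breaks. C8-C2 rises to a double bond, and C4-O3 rises to a double bond. O5-C8 drops to a single bond, and C2-C4 drops to a single bond. On each side, the varied group stands directly on C1, an atom whose bonds change. In the 4-acetylphenyl member a ring carbon is bonded to C1, and the acetyl group is further off, at the para position of that ring. In the (methoxycarbonyl)methyl member a methylene carbon is bonded to C1, and the methoxycarbonyl group is further off, on that methylene.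

A reaction energy is, for both members, the difference between the reactant and the product, each at its lowest located minimum, left-hand side subtracted from right-hand side; at neither level is a structure relaxed again: reactants and products stand as optimised at B3LYP-D3(BJ)/def2-SVP; what is compared throughout is the electronic reaction energy in the gas phase; reaction energies are ranked with their signs, the more negative being the lower, and not ranked at 1.0 kcal/mol or less apart.

At B3LYP/def2-SVP the reaction energy of the 4-acetylphenyl member is 4.6 kcal/mol and that of the (methoxycarbonyl)methyl member 3.7 kcal/mol; neither is named as the lower, since 0.9 kcal/mol is too close to call.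

At B3LYP-D3(BJ)/def2-SVP the 4-acetylphenyl member shows a reaction energy of 3.5 kcal/mol, the (methoxycarbonyl)methyl member one of 2.1 kcal/mol: the (methoxycarbonyl)methyl member is lower in reaction energy by 1.4 kcal/mol.

The difference, the (methoxycarbonyl)methyl member's reaction energy less the 4-acetylphenyl member's, is what a formal exchange would cost or give: the (methoxycarbonyl)methyl member's reaction forwards together with the 4-acetylphenyl member's backwards.

On going from B3LYP/def2-SVP to B3LYP-D3(BJ)/def2-SVP the reaction energy of the 4-acetylphenyl member shifts by -1.1 kcal/mol, the one of the (methoxycarbonyl)methyl member by -1.6 kcal/mol: the difference goes from -0.9 kcal/mol to -1.4 kcal/mol, a change of 0.5 kcal/mol.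

From 235 reactions of this class 311 pairs were formed and counted: the median sizes are 0.6 kcal/mol for the shift of a reaction energy and 0.3 kcal/mol for the change of a difference; in eight pairs out of ten the change stays at 1.0 kcal/mol or less; 104 pairs can be ranked at B3LYP/def2-SVP, and at B3LYP-D3(BJ)/def2-SVP the ranking is unchanged in 61, reversed in 2 and lost, as too close, in 41; this pair is one of the pairs counted for the class.

If a further pair from the class is to be judged, carry the difference at B3LYP/def2-SVP over unchanged; eight times out of ten the difference at B3LYP-D3(BJ)/def2-SVP lies within 1.0 kcal/mol of that; the ranking is kept in 61 of 104 ranked pairs; one reaction energy alone shifts by 0.6 kcal/mol in the median, at least double the 0.3 kcal/mol of a difference; agreement between the two settings is counted; the accuracy of either level is a separate matter.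

This pair: a change of 0.5 kcal/mol in the difference, within the 1.0 kcal/mol that covers eight pairs in ten; no ranking can be given at B3LYP/def2-SVP; at B3LYP-D3(BJ)/def2-SVP the (methoxycarbonyl)methyl member is the lower.

How often such an estimate holds was counted on some computed cases of the class; for further cases it may hold less often.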